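`C=C[N:5]=[N+:4]=[N-:2].CCOC[C:1]#[CH:9]>>C=C[n:5]1[n:4][n:2][c:1](COCC)[cH:9]1`

`C[N:5]=[N+:4]=[N-:2].CCOC[C:1]#[CH:9]>>CCOC[c:1]1[n:2][n:4][n:5](C)[cH:9]1`

The two reactions shown share their class: either one, taken from left to right as drawn, is a 1,3-dipolar cycloaddition of an azide to an alkyne.

The alkyne is common to the vinyl member and the methyl member: its terminal carbon C9 bears one hydrogen, and its internal carbon C1 bears the ethoxymethyl chain. On the left-hand side of each reaction this alkyne stands beside an azide, a chain of three nitrogens in which N5 carries the varied group, N4 a formal positive charge and N2, at the free end, a formal negative charge. The right-hand side holds one molecule, with a ring of five atoms in the order N5, N4, N2, C1, C9. Two bonds are new there, N5-C9 and N2-C1, and they close the ring. The triple bond C9-C1 is gone, and so are the formal charges on N4 and N2. Every pair of atoms bonded on the left-hand side stays bonded on the right-hand side. The one group that is changed is the substituent on N5: a vinyl group in the vinyl member, a methyl group in the methyl member. On the left-hand side it sits on N5, at the other end of the chain from N2; on the right-hand side it sits on N5 as a ring atom, directly on one end of the new bond N5-C9.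

At neither level is a structure relaxed again: reactants and products stand as optimised at B3LYP-D3(BJ)/def2-SVP; right-hand side less left-hand side, taken between the separate, relaxed molecules of the two sides: that is either member's reaction energy; only the level changes; the reaction energies stay electronic and in the gas phase; reaction energies are ranked with their signs, the more negative being the lower, and not ranked at 1.0 kcal/mol or less apart.

At B3LYP-D3(BJ)/def2-SVP the vinyl member shows a reaction energy of -73.7 kcal/mol, the methyl member one of -76.8 kcal/mol; the difference comes to 3.1 kcal/mol, and the lower value belongs to the methyl member.

Taken at B3LYP-D3(BJ)/def2-TZVP, the reaction energy is -66.6 kcal/mol in the vinyl member's case and -68.8 kcal/mol in the methyl member's; the methyl member's reaction energy is the lower of the two, by 2.2 kcal/mol.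

The difference, the methyl member's reaction energy less the vinyl member's, is what a formal exchange would cost or give: the methyl member's reaction forwards together with the vinyl member's backwards.

On going from B3LYP-D3(BJ)/def2-SVP to B3LYP-D3(BJ)/def2-TZVP the reaction energy of the vinyl member shifts by +7.1 kcal/mol, the one of the methyl member by +8.0 kcal/mol: the difference goes from -3.1 kcal/mol to -2.2 kcal/mol, a change of 0.9 kcal/mol.

Within the class (420 counted pairs from 327 reactions), one reaction energy shifts by 8.3 kcal/mol and a pair's difference by 0.5 kcal/mol (median sizes); in eight pairs out of ten the difference changes by 0.9 kcal/mol at most; a lower member can be named at B3LYP-D3(BJ)/def2-SVP in 264 pairs: at B3LYP-D3(BJ)/def2-TZVP the same member is lower in 236, the other in none, and the call is too close in 28; that count includes this pair.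

On a further pair from this class, take the difference as it stands at B3LYP-D3(BJ)/def2-SVP and use that value at B3LYP-D3(BJ)/def2-TZVP: eight pairs out of ten stay within 0.9 kcal/mol; the lower member stays the lower in 236 of 264 pairs that can be ranked; one reaction energy alone shifts by 8.3 kcal/mol in the median, at least double the 0.5 kcal/mol of a difference; agreement between the two settings is counted; the accuracy of either level is a separate matter.

This pair's own difference changes by 0.9 kcal/mol between the two settings, within the rule's 0.9 kcal/mol; the methyl member stays the lower member, at B3LYP-D3(BJ)/def2-SVP and at B3LYP-D3(BJ)/def2-TZVP.

How often such an estimate holds was counted on some computed cases of the class; for further cases it may hold less often.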